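`[H]/N=C\[N:5]=[CH:6]\[C:8](C)=O`

C8-N5 has to be made and C8-C6 has to be broken in `[H]/N=C\[N:5]=[CH:6]\[C:8](C)=O>>[H]/N=C\[N+:5]([C:8](C)=O)=[C-:6]/[H]`. The class of this step gathers steps that start from one molecule, drawn from two public data sets and recomputed alike, in each of which, as here, a carbon-nitrogen bond forms and a carbon-carbon bond breaks. Membership goes by the changing bonds and by which of them share an atom, not by what else the molecule bears; the largest member has 10 non-hydrogen atoms.

The reactant is an open chain of seven non-hydrogen atoms. At one end stands a nitrogen carrying a hydrogen, double-bonded to a carbon that bears one hydrogen of its own. That carbon is joined to N5, and N5 is double-bonded to C6. N5 carries no hydrogen and no formal charge. C6 carries one hydrogen and a single bond to C8, the carbonyl carbon of an acetyl group, which also bears the methyl group and the carbonyl oxygen. C8 is bonded to C6 and C6 is bonded to N5, so the acetyl group shifts by one atom along the chain. C8-C6 breaks and C8-N5 forms. In the product N5 has three carbon neighbours, with the acetyl group as the new one, and carries a formal positive charge. C6 has lost its bond to the acetyl group, is left with its hydrogen and N5 as its only neighbours, and carries a formal negative charge.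

Geometries from B3LYP-D3(BJ)/def2-SVP; on them electronic energies in the gas phase, barriers from the minimum at the reactant end of the path. 64.3 kcal/mol at B3LYP/def2-SVP, 64.1 kcal/mol at B3LYP-D3(BJ)/def2-SVP: this step's barrier moves by -0.2 kcal/mol between the two. Of its class 297 steps are computed alike: for them that move has a median of -0.3 kcal/mol, and eight of ten lie between -1.0 kcal/mol and +0.4 kcal/mol: this step lies inside that span. The class's median move is small, -0.3 kcal/mol, so it is the allowance that counts; what carries over to a next step computed alike is the barrier at B3LYP/def2-SVP plus the class's median, with an allowance of 0.7 kcal/mol, as an estimate of the barrier at B3LYP-D3(BJ)/def2-SVP: eight of ten or more of the counted steps lay inside. 0.2 kcal/mol is this step's miss with nothing added, 0.1 kcal/mol its miss with the median added (64.3 kcal/mol gives 64.0 kcal/mol, against 64.1 kcal/mol at B3LYP-D3(BJ)/def2-SVP); the second is within the allowance. This step belongs to the 297 steps counted.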